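Which bonds have to be made and broken in `Br[C:8](=[CH2:9])[CH:5]=[O:7].CCO[CH:3]=[CH2:6]>>CCO[C@@H:3]1[O:7][CH:5]=[C:8](Br)[CH2:9][CH2:6]1`, and how high is the barrier of this step?

The step drawn here, read from left to right, is a hetero-Diels-Alder reaction of a heterodiene with an alkene.

Two bonds have to be made, C9-C6 and O7-C3, and no pair of atoms loses its bond altogether. To see where these bonds come from, take the partners one at a time. The heterodiene is an unsaturated aldehyde whose four-atom chain runs O7, C5, C8, C9. O7 is the carbonyl oxygen, C5 is the aldehyde carbon with its hydrogen, C8 carries the bromine, and C9 is a terminal methylene. The alkene is ethyl vinyl ether: C3 carries the ethoxy oxygen and a hydrogen, and C6 is a terminal methylene. In the heterodiene, C9-C8 drops to a single bond, C5-O7 drops to a single bond, and C8-C5 rises to a double bond. In the alkene, C6-C3 drops to a single bond. The new ring of the product holds six atoms, one of them oxygen. C3 now bears two oxygens, the ethoxy oxygen and O7, and the ring's double bond carries the bromine. The transition state of this step is the exo one, and there the reacting atoms form a ring of six atoms.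

The two barriers are taken from the separated molecules; one level serves throughout, B3LYP-D3(BJ)/def2-SVP, for geometries and harmonic frequencies too; free energies are for ideal gases at 1 atm each, 298.15 K; in this class two molecules meet at the saddle point. From electronic to Gibbs free energy a barrier adds three changes: zero-point energy, thermal enthalpy, and entropy times minus the temperature. In free energy the barrier of this step reads 22.4 kcal/mol, in electronic energy 8.1 kcal/mol: they differ by the correction, +14.3 kcal/mol. Two molecules become one unit at the saddle point, so free motion turns into vibration: the entropy term alone comes to +13.0 kcal/mol. Counted over 153 of the class's steps, the correction has a median of +14.6 kcal/mol; the middle four fifths reach from +13.8 kcal/mol to +15.5 kcal/mol; the step told here lies inside that range. On a further step of the class add 14.6 kcal/mol to the electronic barrier and keep a margin of 0.9 kcal/mol: that held in at least four of five counted steps. On this step the rule predicts 22.7 kcal/mol, the calculation finds 22.4 kcal/mol, 0.3 kcal/mol away, inside the margin. On the same geometries the more reliable ωB97M-V/def2-TZVP gives this step an electronic barrier of 16.1 kcal/mol.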